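As drawn, `[OH:7][CH:6]1COC1` is a four-membered ring of three carbons and one oxygen. C6 is the ring carbon opposite the ring oxygen; it carries the hydrogen H6 and the hydroxyl group, whose oxygen is O7 and whose hydrogen is H7. Its two ring neighbours are methylene groups, each of which is joined to the ring oxygen. The products are `[H][H]` and the ketone `[O:7]=[C:6]1COC1`. Three bonds are rewritten in the drawing. C6-H6 breaks, O7-H7 breaks, and H7-H6 forms. The bond O7-C6 rises to a double bond. The four reacting atoms C6, H6, H7 and O7 make up a ring of four atoms at the transition state.

What would one expect from these structures alone? The forecaster reasoned that a ring of four reacting atoms keeps the hydrogen transfer away from a linear arrangement, so that the barrier should be of the kind typical for loss of hydrogen from an alcohol. The forecaster thought that the surrounding ring would change this value hardly at all. On the sequence, the forecaster pictured H7 as the proton-like partner and H6 as the hydride-like partner. It reasoned that the hydride-like hydrogen has the greater distance to travel, so that C6-H6 should change before O7-H7. The forecaster judged the step to cost energy overall, so that the transition state should be late. With a single saddle point and overlapping bond changes, the path was expected to run in one stage.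

Two conventions are needed to follow the path. On the energies, barriers are counted from the minimum at the reactant end of the path; unless something else is named they are given in electronic energy, in the gas phase, at B3LYP-D3(BJ)/def2-SVP. On the electronic quantities, charges are IAO charges and bond orders are Wiberg bond orders in the IAO basis.

The place to look on the climb is the pair of hydrogens and the two bonds that tie them to C6 and O7. The calculation gives a point on the way up: 23% into the stretch of the path in which the bonds change, the electronic energy at B3LYP-D3(BJ)/def2-SVP in the gas phase stands at 69.1 kcal/mol above the minimum at the reactant end of the path; H7-H6 is 1.25 Å long (bond order 0.06), C6-H6 is 1.35 Å long (0.72), O7-H7 is 1.15 Å long (0.55).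

What is the height of the top? The calculation gives an 86.5 kcal/mol barrier in electronic energy above the minimum at the reactant end of the path at B3LYP-D3(BJ)/def2-SVP in the gas phase. A single-point energy on the same geometry gives an 89.3 kcal/mol barrier in electronic energy above the minimum at the reactant end of the path at ωB97M-V/def2-TZVP//B3LYP-D3(BJ)/def2-SVP in the gas phase. On the height, the blind forecast of 82.0 kcal/mol for the barrier in electronic energy above the minimum at the reactant end of the path at B3LYP-D3(BJ)/def2-SVP in the gas phase came out 4.5 kcal/mol too low.

Where on the path does this top stand? By the calculation, the transition state comes at 44% of the stretch of the path in which the bonds change. On the position, the blind forecast that the transition state would be late does not hold: judged by how far the bond changes have come, the transition state is central.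

The next question is how the three bond changes are spread over the path. For the two bonds to be given up, the calculation finds that O7-H7 is half changed at 30% of the stretch of the path in which the bonds change and that C6-H6 is half changed at 39% of that stretch. For the bond between the two hydrogens, H7-H6 is half changed at 58% of that stretch. On the sequence of the two bonds to hydrogen, the blind forecast that C6-H6 would change before O7-H7 along the path has the numbers leaning against it: they put O7-H7 ahead, though not by enough on every measure for a firm call. At the saddle point itself the calculation finds that at the transition state, H7-H6 is less advanced than C6-H6, and that at the transition state, O7-H7 is further along than H7-H6. On the shape of the path, the blind forecast that the path would run in one stage holds: the path runs in one stage.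

What remains to look at is the product end, where the two hydrogens are leaving the ketone. The calculation gives a point there: 96% into the stretch of the path in which the bonds change, the electronic energy at B3LYP-D3(BJ)/def2-SVP in the gas phase stands at 45.2 kcal/mol above the minimum at the reactant end of the path; H7-H6 is 0.76 Å long (bond order 0.86), C6-H6 is 1.92 Å long (0.03), O7-H7 is 1.90 Å long (0.00).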